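Two ways lead from one pair of molecules, `CC[C:6]#[N+:2][N-:3]C` and `C/[CH:4]=[CH:1]\OC(F)(F)F`, and what has to be known at the start is what each way does to them. In the molecule with the two nitrogens, C6 is triple-bonded to N2, and N2, with its formal positive charge, is joined to N3, with its formal negative charge. An ethyl group stands on C6 and a methyl group on N3. In the other molecule, C4 and C1 are joined by a double bond; C4 carries a methyl group and C1 the trifluoromethoxy group. Both C6 and N3 have to bond to a carbon of that double bond, and in each case a five-membered ring closes. Which end goes to which is the whole fork.

One way is drawn as `CC[C:6]#[N+:2][N-:3]C.C/[CH:4]=[CH:1]\OC(F)(F)F>>CC[C:6]1=[N:2][N:3](C)[C@@H:1](OC(F)(F)F)[C@H:4]1C`. C6-C4 forms, N3-C1 forms, C4-C1 drops to a single bond, C6-N2 drops to a double bond, and the trifluoromethoxy-bearing carbon ends up at nitrogen. The other way is drawn as `CC[C:6]#[N+:2][N-:3]C.C/[CH:4]=[CH:1]\OC(F)(F)F>>CC[C:6]1=[N:2][N:3](C)[C@@H:4](C)[C@H:1]1OC(F)(F)F`. C6-C1 forms, N3-C4 forms, C1-C4 drops to a single bond, C6-N2 drops to a double bond, and the trifluoromethoxy-bearing carbon ends up at carbon.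

A sceptic wants three things settled here. How far have the new bonds come at each transition state? How high is each barrier? Do the charges tell the two saddle points apart? The terms need pinning down at the outset: the charges are IAO charges and the bond orders are of Wiberg's kind, in the IAO basis, at B3LYP-D3(BJ)/def2-SVP.

On both paths the reacting atoms form a ring of five atoms at the transition state. Start with the bond making: C6-C4 has covered 25% of the way to its product bond order at the transition state of the trifluoromethoxy-bearing carbon at nitrogen path, and N3-C1 has covered 20% of the way to its product bond order. Read the other path likewise: C6-C1 has covered 25% of the way to its product bond order at the transition state of the trifluoromethoxy-bearing carbon at carbon path, and N3-C4 has covered 23% of the way to its product bond order. How do the two new bonds of this path stand against each other? C6-C1 and N3-C4 are about equally far along at the transition state of the trifluoromethoxy-bearing carbon at carbon path. And where do the saddle points lie along their paths? The transition state is early in both paths.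

Heights need a convention of their own. What follows is electronic energy at ωB97M-V/def2-TZVP on geometries from B3LYP-D3(BJ)/def2-SVP in the gas phase, with each barrier counted from the separated molecules, wherever nothing else is named. Now the question of the barriers can be put. The calculation has it that the barrier in electronic energy above the separated molecules at ωB97M-V/def2-TZVP//B3LYP-D3(BJ)/def2-SVP in the gas phase on the trifluoromethoxy-bearing carbon at nitrogen path, 7.3 kcal/mol, and that on the trifluoromethoxy-bearing carbon at carbon path, 6.6 kcal/mol, are about the same. What is the gap in figures? The barrier in electronic energy above the separated molecules at ωB97M-V/def2-TZVP//B3LYP-D3(BJ)/def2-SVP in the gas phase of the trifluoromethoxy-bearing carbon at carbon path and that of the trifluoromethoxy-bearing carbon at nitrogen path lie 0.7 kcal/mol apart, which counts as about the same. Can one path be named from this? The trifluoromethoxy-bearing carbon at carbon path and the trifluoromethoxy-bearing carbon at nitrogen path lie too close to name a winner.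

The products are a separate matter: where do they lie against the starting molecules? In the calculation, the reaction energy in electronic energy between the separate, relaxed molecules of the two sides at ωB97M-V/def2-TZVP//B3LYP-D3(BJ)/def2-SVP in the gas phase on the trifluoromethoxy-bearing carbon at carbon path, -71.2 kcal/mol, is higher than that on the trifluoromethoxy-bearing carbon at nitrogen path, -75.6 kcal/mol.

What of the atoms at the saddle points? N3 forms a new bond on both paths, and it is the atom to ask about next: The charge on N3 at the transition state of the trifluoromethoxy-bearing carbon at nitrogen path, -0.22 e, and that at the transition state of the trifluoromethoxy-bearing carbon at carbon path, -0.23 e, are about the same. C6 is the other end of the molecule with the two nitrogens, and the calculation places 0.02 e on C6 at the transition state of the trifluoromethoxy-bearing carbon at nitrogen path and 0.04 e on C6 at the transition state of the trifluoromethoxy-bearing carbon at carbon path. That leaves the two carbons of the former double bond. One saddle point holds -0.18 e on C4 at the transition state of the trifluoromethoxy-bearing carbon at nitrogen path and 0.03 e on C1. Its counterpart holds -0.12 e on C4 at the transition state of the trifluoromethoxy-bearing carbon at carbon path and -0.02 e on C1.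

One last comparison remains, from the method that built the geometries: the barrier in electronic energy above the separated molecules at B3LYP-D3(BJ)/def2-SVP in the gas phase on the trifluoromethoxy-bearing carbon at nitrogen path, 3.3 kcal/mol, and that on the trifluoromethoxy-bearing carbon at carbon path, 2.9 kcal/mol, are about the same.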